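What could the forecaster see? Structures and the bonds that change, and nothing else: it had no energy, no length and no charge in hand. The drawing it had was this: `CO[c:4]1[cH:1][cH:2]o[cH:9]1.CCC[CH:5]=[O:8]>>CCC[C@@H:5]1[C@H:2]2O[C@H:9]([C:4](OC)=[CH:1]2)[O:8]1`.

As drawn, from left to right, this step is a hetero-Diels-Alder reaction of a diene with a heterodienophile.

Partner A is `CO[c:4]1[cH:1][cH:2]o[cH:9]1`, which bears C1, C2, C4 and C9, and partner B is `CCC[CH:5]=[O:8]`, which bears C5 and O8. Partner A is a five-membered ring holding one oxygen, with the methoxy group on C4, and C2 and C9 flank the ring oxygen. Partner B ends in a carbonyl group, C5-O8, and a propyl chain stands on C5. The drawing closes C2-C5 and C9-O8 as two new bonds. C1-C4 rises to a double bond, while C5-O8, C2-C1 and C4-C9 each drop to a single bond.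

What can be reasoned from that much? The forecaster reasoned that pressing the ring of partner A into service as a diene would cost it stabilization. It reasoned that the strong, polarized carbon-oxygen pi bond would make partner B a poorer partner than an alkene. The forecaster concluded that both costs would enter the barrier. It guessed a single figure for that barrier.

The lengths were a separate question. The forecaster judged C5 to be the strongly electrophilic site. It judged C2 to be the more accessible ring carbon beside the ring oxygen. It expected C2-C5 to be substantially formed at the transition state. It expected C9-O8 to stay much longer. The forecaster reasoned that one bond substantially formed and the other only beginning would put the transition state roughly midway along the path. It concluded that the transition state would be central.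

What has to be known first? The height of the climb, and for that the terms of the count must be fixed: unless something else is named, barriers are counted from the separated molecules and given in electronic energy, in the gas phase, at ωB97M-V/def2-TZVP//B3LYP-D3(BJ)/def2-SVP. How firm is any single figure for the height? Keeping the structures of the saddle point and of the minima on both sides as B3LYP-D3(BJ)/def2-SVP gave them, the barrier in electronic energy above the separated molecules in the gas phase is 24.1 kcal/mol at B3LYP-D3(BJ)/def2-SVP, 24.0 kcal/mol at M06-2X/6-31G(d), 27.6 kcal/mol at M06-2X/def2-TZVP, 23.0 kcal/mol at PBE0-D3(BJ)/def2-TZVP and 26.3 kcal/mol at ωB97M-V/def2-TZVP. The blind forecast of 26.0 kcal/mol for the barrier in electronic energy above the separated molecules at ωB97M-V/def2-TZVP//B3LYP-D3(BJ)/def2-SVP in the gas phase proved 0.3 kcal/mol too low, which counts as a hit.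

And what does the step deliver once the climb is over? The step as a whole has a reaction energy that comes to -3.1 kcal/mol in electronic energy between the separate, relaxed molecules of the two sides at ωB97M-V/def2-TZVP//B3LYP-D3(BJ)/def2-SVP in the gas phase.

What does reaching the saddle point cost each molecule? The electronic distortion energy of partner A at B3LYP-D3(BJ)/def2-SVP in the gas phase, 29.2 kcal/mol, is larger than that of partner B, 21.3 kcal/mol. Against those costs stands an electronic interaction energy of -26.3 kcal/mol between the two distorted partners at the transition state at B3LYP-D3(BJ)/def2-SVP in the gas phase.

Next, where do the atoms stand at the saddle point? A length means little without a yardstick, so each bond is best read beside its final value. The new carbon-carbon bond shows C2-C5 at 1.57 Å at the product end of the path and C2-C5 at 1.85 Å at the transition state. The forecast of 2.05 Å for C2-C5 proved 0.20 Å too long. The new carbon-oxygen bond shows C9-O8 at 1.44 Å at the product end of the path and C9-O8 at 2.03 Å at the transition state. The forecast of 2.50 Å for C9-O8 proved 0.47 Å too long.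

Which pair of frontier orbitals stands closer in energy? The gap from the HOMO of partner A to the LUMO of partner B at B3LYP-D3(BJ)/def2-SVP, 5.2 eV, is smaller than the gap from the HOMO of partner B to the LUMO of partner A at B3LYP-D3(BJ)/def2-SVP, 7.3 eV.

Does electron density actually move between the molecules, and how is that to be counted? The bond orders are of Wiberg's kind, in the IAO basis and the charges are IAO charges, at B3LYP-D3(BJ)/def2-SVP. Partner A has given up 0.30 e of charge at the transition state, and partner B has taken up 0.30 e of charge at the transition state.

Is there any resting point on the way from the two molecules to the product? The path runs in one stage.

That leaves the look of the transition state, and lengths alone do not settle it. What has to be known is how far each bond has travelled. The bond order of C2-C5 at the transition state, 0.60, is larger than that of C9-O8, 0.36. Within the ring, the saddle point has C1-C4 with a bond order of 1.51 at the transition state, C2-C1 with a bond order of 1.20 and C4-C9 with a bond order of 1.19. The carbonyl group of partner B shows C5-O8 with a bond order of 1.33. Measured against the whole path, C2-C5 has made 64% of its change in bond order, and C9-O8 has made 39% of its change in bond order. The two forming bonds have made 52% of their change in bond order on average. The calculation assigns the pair a synchronicity of 0.76 at the transition state. The blind forecast that the transition state would be central holds: the transition state is central.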